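`COc1ccccc1[B:4](C)[CH2:1][C:2]#[N:9]`

One group separates the two reactions: the aryl group on B4 is 2-methoxyphenyl in one member and 4-nitrophenyl in the other. The 2-methoxyphenyl member is drawn as `COc1ccccc1[B:4](C)[CH2:1][C:2]#[N:9]>>COc1ccccc1[B:4](C)[N:9]=[C:2]=[CH2:1]`, the 4-nitrophenyl member as `C[B:4](c1ccc([N+](=O)[O-])cc1)[CH2:1][C:2]#[N:9]>>C[B:4](c1ccc([N+](=O)[O-])cc1)[N:9]=[C:2]=[CH2:1]`. In both, B4 also carries a methyl group and the methylene carbon C1, which is joined through C2 to N9, the nitrogen of the cyano group. Reading the two sides of each reaction, the boron atom moves from carbon to nitrogen: B4-N9 forms and B4-C1 breaks. As drawn, C1-C2 rises to a double bond, while C2-N9, a triple bond in the reactant, is a double bond in the product. The methoxy group stands on the ring carbon next to the one bonded to B4, and the nitro group stands on the ring carbon opposite that one. The varied group is thus attached directly to the atom at which one bond forms and the other breaks.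

What does this one exchange do to the barrier, to the transition state and to the end of the step? Unless something else is named, an energy here is an electronic energy at ωB97M-V/def2-TZVP on geometries from B3LYP-D3(BJ)/def2-SVP in the gas phase and a barrier is counted from the reactant at its lowest located minimum. In the calculation, going from the 4-nitrophenyl member to the 2-methoxyphenyl member raises the barrier in electronic energy above the reactant at its lowest located minimum at ωB97M-V/def2-TZVP//B3LYP-D3(BJ)/def2-SVP in the gas phase by 3.8 kcal/mol, from 25.0 kcal/mol to 28.8 kcal/mol.

Next comes the transition state of each member. Bond orders are Wiberg bond orders in the IAO basis, at B3LYP-D3(BJ)/def2-SVP. The varied group stands on B4. The bonds to ask about are those at that atom: B4-N9, the new bond, and then B4-C1, the bond that breaks. How long is B4-N9 in each member, and how much of its change in bond order has it made? The same questions go to B4-C1. For these two bonds, the two members are about the same in the B4-N9 distance, the B4-C1 distance, the share of its change in bond order that B4-N9 has made and the share of its change in bond order that B4-C1 has made, all at the transition state. Along the path, the transition state is central in both members.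

The products are `[CH2:1]=[C:2]=[N:9][B:4](C)c1ccccc1OC` and `[CH2:1]=[C:2]=[N:9][B:4](C)c1ccc([N+](=O)[O-])cc1`. In each, B4 is bonded to N9, and N9, C2 and C1 form a chain that ends in the methylene carbon. Where does each step end relative to its reactant? For the two steps, the reaction energy in electronic energy between the reactant and the product, each at its lowest located minimum at ωB97M-V/def2-TZVP//B3LYP-D3(BJ)/def2-SVP in the gas phase for the 2-methoxyphenyl member, 2.7 kcal/mol, is higher than that for the 4-nitrophenyl member, -1.8 kcal/mol. The method behind the geometries also yields both barriers, and there the barrier in electronic energy above the reactant at its lowest located minimum at B3LYP-D3(BJ)/def2-SVP in the gas phase for the 2-methoxyphenyl member, 29.3 kcal/mol, is higher than that for the 4-nitrophenyl member, 25.4 kcal/mol.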